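A: What does swapping the pentafluorophenyl group for a dimethylcarbamoyl group do to the barrier of this ring-forming step?

B: Let us begin with the structures. The pentafluorophenyl member is drawn like this: `C[C:3](C)=[N+:4]=[N-:1].Fc1c(F)c(F)c(C[C:6]#[CH:9])c(F)c1F>>C[C:3]1(C)[N:4]=[N:1][C:6](Cc2c(F)c(F)c(F)c(F)c2F)=[CH:9]1`. In the other member, the partner of `C[C:3](C)=[N+:4]=[N-:1]` is `[CH:9]#[C:6]CC(=O)N(C)C`, and everything else stays as it was. Read the drawing atom by atom. C3 carries two methyl groups and is joined to N4, and N4 to N1. C6 and C9 are the two ends of the triple bond, with hydrogen on C9 and a methylene group on C6. Two bonds form, C3-C9 and N1-C6, and they close a ring of five atoms: C3, N4, N1, C6 and C9. C3-N4 drops to a single bond, and C6-C9 ends as a double bond.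

Now find the change. The varied group stands on the methylene. That methylene is next to C6, an atom that gains a bond, so the group itself sits one atom further off and touches no reacting atom. This leaves several questions open. Does a group in that position reach the barrier at all? Does anything change at the new bond on C6, or at the one on C9? Does the energy of the whole step change?

One convention before any energy: the level is ωB97M-V/def2-TZVP//B3LYP-D3(BJ)/def2-SVP in the gas phase, the energies are given in electronic energy and a barrier is counted from the separated molecules, unless something else is named. For your question, going from the pentafluorophenyl member to the dimethylcarbamoyl member raises the barrier in electronic energy above the separated molecules at ωB97M-V/def2-TZVP//B3LYP-D3(BJ)/def2-SVP in the gas phase by 1.2 kcal/mol, from 10.5 kcal/mol to 11.7 kcal/mol.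

Next, look inside each member's transition state, where the reacting atoms form a ring of five atoms. We also need a measure for how bonds change: by bond order is meant the Wiberg bond order in the IAO basis, at B3LYP-D3(BJ)/def2-SVP. N1-C6 forms at C6, the atom that carries the methylene. Then comes C3-C9, at the other end of the triple bond. How far has each of these two come in each member, and how evenly do they change? On all of this, the two members are about the same in the mean share of their change in bond order that the two forming bonds have made, the share of its change in bond order that C3-C9 has made, the share of its change in bond order that N1-C6 has made and the synchronicity, all at the transition state. As for the place of the saddle point on the path, the transition state is early in both members.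

Where does the step end? The pentafluorophenyl member ends in the ring drawn above, and the dimethylcarbamoyl member ends in `CN(C)C(=O)CC1=CC(C)(C)N=N1`. For these two endpoints, the reaction energy in electronic energy between the separate, relaxed molecules of the two sides at ωB97M-V/def2-TZVP//B3LYP-D3(BJ)/def2-SVP in the gas phase for the pentafluorophenyl member, -62.1 kcal/mol, and that for the dimethylcarbamoyl member, -61.6 kcal/mol, are about the same.

Finally, take the barriers you met at the start and set a second pair beside them, on the same structures: the barrier in electronic energy above the separated molecules at B3LYP-D3(BJ)/def2-SVP in the gas phase for the pentafluorophenyl member, 7.6 kcal/mol, is lower than that for the dimethylcarbamoyl member, 8.9 kcal/mol.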